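In the step `C/[CH:1]=[CH:6]\C.[H]/N=[C:4](/C)[NH2:3]>>[H]/N=[C:4](/C)[C@H:6](C)[C@H:1](C)[NH2:3]`, a methyl group and a hydrogen sit on each of the two reacting alkene carbons, C1 and C6, and a methyl group sits on the reacting amidine carbon C4.

The class of this step gathers steps that start from two molecules, drawn from a public data set and recomputed alike, in each of which, as here, a carbon-carbon bond forms, a carbon-nitrogen bond forms, a carbon-nitrogen bond breaks and a carbon-carbon double bond becomes a single bond. In the steps of one class the same bonds change and the same ones share an atom; the members have at most 10 non-hydrogen atoms.

One molecule is a cis alkene, with its methyl groups on the same side of the C1-C6 double bond. The other is acetamidine: C4 carries a double bond to an unlabelled imine nitrogen bearing one hydrogen, and a single bond to N3, the nitrogen of an amino group with two hydrogens. In the same step, C4-C6 forms, N3-C1 forms, C4-N3 breaks and C1-C6 drops to a single bond. At the saddle point, C4, C6, C1 and N3 form a ring of four atoms. In the product, C4 bears its methyl group, the imine nitrogen and C6; C6 bears a hydrogen, a methyl group, C4 and C1; C1 bears a hydrogen, a methyl group, C6 and the amino group at N3. C1 and C6 are stereocentres, each drawn with a defined configuration.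

Gas phase, electronic energies, barriers from the separated molecules; the geometries come from B3LYP-D3(BJ)/def2-SVP. 62.1 kcal/mol at M06-2X/def2-TZVP, 61.8 kcal/mol at ωB97M-V/def2-TZVP: this step's barrier moves by -0.3 kcal/mol between the two. For that change the class's median is -0.9 kcal/mol over 217 steps computed alike; eight of ten lie between -2.0 kcal/mol and +0.2 kcal/mol; this step lies inside that span. The class moves by -0.9 kcal/mol in the median, by less than its allowance; on a single step the median may help or not; what carries over to a next step computed alike is the barrier at M06-2X/def2-TZVP plus the class's median, with an allowance of 1.1 kcal/mol, as an estimate of the barrier at ωB97M-V/def2-TZVP: the sum lay that near in eight of ten or more of the steps counted. This step's own barriers, 62.1 kcal/mol at M06-2X/def2-TZVP and 61.8 kcal/mol at ωB97M-V/def2-TZVP, differ by 0.3 kcal/mol; with the median added the sum reads 61.2 kcal/mol and misses by 0.6 kcal/mol: within the allowance; for this one step adding the median widens the miss. This step is itself among the 217 steps counted.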